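`CO[C:8](=[O:6])[N-:7][N+:4]#[C:9]c1ccccc1Cl>>CO[c:8]1[o:6][c:9](-c2ccccc2Cl)[n:4][n:7]1`

`CO[C:8](=[O:6])[N-:7][N+:4]#[C:9]c1ccc(C(F)(F)F)cc1>>CO[c:8]1[o:6][c:9](-c2ccc(C(F)(F)F)cc2)[n:4][n:7]1`

The pair shown is made of two reactions of a single class: from left to right as drawn, a ring closure of an N-acyl nitrile imine to a 1,3,4-oxadiazole each time.

Same in the 2-chlorophenyl member and the 4-(trifluoromethyl)phenyl member: the chain that reacts and the methoxy group on C8. Left-hand side in both: C8 is the carbonyl carbon of a methyl ester, double-bonded to O6 and single-bonded to N7. N7 carries a negative formal charge and is bonded to N4, which carries a positive formal charge. N4 has a triple bond to C9, and C9 carries a substituted phenyl ring. That makes an open chain, a nitrile imine with an acyl group on one nitrogen. Right-hand side in both: an oxadiazole, a five-membered ring with no formal charges. Its ring atoms are O6, C8, N7, N4 and C9. Bond changes, read off the drawings with the ring written in alternating single and double bonds: the new bond C9-O6 forms. N7-C8 rises to a double bond. C8-O6 drops to a single bond. C9-N4 is triple on the left and double on the right. The changed group is the substituted phenyl ring, bonded directly to C9 on both sides, and C9 is an atom whose bonds change. In the 2-chlorophenyl member the chlorine stands on the ring carbon next to the one bonded to C9. In the 4-(trifluoromethyl)phenyl member the trifluoromethyl group stands on the ring carbon opposite that one.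

A difference of 1.0 kcal/mol or less is too close to call; above that, the lower reaction energy is the more negative or less positive one; either member's reaction energy is a difference between the reactant and the product, each at its lowest located minimum: right-hand side less left-hand side; the structures of reactants and products were optimised once, at B3LYP-D3(BJ)/def2-SVP, and their harmonic frequencies come from that level too; neither the level nor the medium changes: each number is a reaction energy at B3LYP-D3(BJ)/def2-SVP in the gas phase; the conditions behind a free energy are an ideal gas at 1 atm for each molecule, and 298.15 K.

Taken in electronic energy, the reaction energy is -20.8 kcal/mol in the 2-chlorophenyl member's case and -24.8 kcal/mol in the 4-(trifluoromethyl)phenyl member's; the two differ by 4.0 kcal/mol, with the 4-(trifluoromethyl)phenyl member the lower.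

The 2-chlorophenyl member has a reaction energy of -17.5 kcal/mol in free energy, the 4-(trifluoromethyl)phenyl member one of -21.0 kcal/mol; the difference comes to 3.5 kcal/mol, and the lower value belongs to the 4-(trifluoromethyl)phenyl member.

Subtracting the 2-chlorophenyl member's reaction energy from the 4-(trifluoromethyl)phenyl member's gives the energy of a formal exchange: the 4-(trifluoromethyl)phenyl member's reaction forwards, the 2-chlorophenyl member's backwards.

On going from electronic energy to free energy the reaction energy of the 2-chlorophenyl member shifts by +3.3 kcal/mol, the one of the 4-(trifluoromethyl)phenyl member by +3.8 kcal/mol; that takes the difference from -4.0 kcal/mol to -3.5 kcal/mol: a change of 0.5 kcal/mol.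

Within the class (56 counted pairs from 53 reactions), by size, reaction energies shift by 3.7 kcal/mol in the median and differences change by 0.3 kcal/mol; eight in ten differences change by no more than 0.7 kcal/mol; 30 pairs can be ranked in electronic energy, and in free energy the ranking is unchanged in 29, reversed in none and lost, as too close, in 1; this pair is part of that count.

For one more pair from the class, the difference in electronic energy is kept as the estimate in free energy, with 0.7 kcal/mol either way covering eight cases out of ten; in 29 of the 30 ranked pairs the lower member stays the same; one reaction energy alone shifts by 3.7 kcal/mol in the median, at least double the 0.3 kcal/mol of a difference; the 0.7 kcal/mol reflects how the differences scatter, not how accurate the harmonic treatment is.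

Held against that rule, this pair's difference changes by 0.5 kcal/mol, within the rule's 0.7 kcal/mol; the 4-(trifluoromethyl)phenyl member stays the lower member, in electronic energy and in free energy.

How often such an estimate holds was counted on some computed cases of the class; for further cases it may hold less often.

On the same geometries the more reliable ωB97M-V/def2-TZVP gives electronic reaction energies of -30.6 kcal/mol for the 2-chlorophenyl member and -34.9 kcal/mol for the 4-(trifluoromethyl)phenyl member.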